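I begin with what stays put. Every bond in the starting drawing is still there in the final drawing, and every ring keeps its atoms. Only the angle between two rings has to change. Each shows a rotation about the bond that joins two aromatic rings, through the flat form. I have three molecules, and I will take them one at a time. The origin of structures and energies is a neural network potential, OrbMol v2.

Here is the first: `[cH:5]1[c:3]([c:2](cc(c1)NC(=O)C=C)C)-[n:1]1[n:6]c(c([c:8]1[CH3:4])-c1c(C)ccc2c1cn[nH]2)C(C)C`, compound P. The bond N1-C3 joins a five-membered ring with two adjacent nitrogens to a benzene ring. Away from the axis, the five-membered ring carries an isopropyl group and an indazole. The benzene ring carries an acrylamide on its far edge. Around N1-C3 of compound P, N6 is bare, C8 bears a methyl group, C5 bears a hydrogen and C2 bears a methyl group. Going through the plane brings C8 of compound P past C5 and N6 past C2. The twist of one ring against the other of compound P goes from about 70° in the form it leaves to 1° at the transition state and to about 75° in the form it reaches. Where C8 of compound P passes C5, H4···H5 closes to 2.02 Å at the transition state.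

Now the second: `[c:13]1(C)cc(c[n:11][c:10]1-[n:14]1[c:15](c(c([n:12]1)OC(C)C)Oc1c(F)cccc1F)[CH3:9])Br`, compound Q. The bond N14-C10 joins another five-membered ring with two adjacent nitrogens to a pyridine ring. The five-membered ring holds an isopropoxy group and a difluorophenoxy group on its far side. The pyridine ring holds a bromine on its far side. Of the four atoms beside the axis of compound Q, N12 is bare, C15 bears a methyl group, N11 is bare and C13 bears a methyl group. At the saddle point C15 of compound Q faces N11 and N12 faces C13. At the transition state the twist about N14-C10 of compound Q comes to 1°; it is about 40° in the form it leaves and about 40° in the form it reaches. Where C15 of compound Q passes N11, the nearest approach is H9···N11 at 2.64 Å.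

The third is `C(Nc1c(cccc1Cl)Cl)(=O)C[S:16][c:22]1nn[n:17][n:23]1-[c:19]1[c:18](cc(C)c[c:20]1[CH3:21])C`, compound R. The bond N23-C19 joins a tetrazole, a five-membered ring with four nitrogens, to a benzene ring. That benzene ring has one further methyl group on its far edge. I follow the chain from S16 through a methylene and an amide to a dichlorophenyl ring. Next to the axis of compound R, C18 bears a methyl group, C20 bears a methyl group, C22 bears a sulfur substituent and N17 is bare. At the transition state C22 of compound R faces C20 and N17 faces C18. The angle between the two ring planes of compound R reads 3° in the transition state, against about 85° in the form it leaves and about 85° in the form it reaches. At the saddle point, where C22 of compound R meets C20, S16···H21 is down to 2.46 Å.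

I now have three axes and twelve neighbouring atoms in front of me. In each molecule, both edges of one ring must swing past the edges of the other. How do the barriers rank? The potential was trained to match ωB97M-V in def2-TZVPD. I check the two ends of each path before I look at the tops. The scale is gas-phase electronic energy, from the starting form. The end of compound Q lies at 0.0 kcal/mol against the start, which counts as level. End minus start of compound P is 0.0 kcal/mol, too little to call one the lower. The end minus the start of compound R comes to 0.0 kcal/mol, and the two count as level.

Now I turn to the climbs. The path through the plane gives a barrier of 2.0 kcal/mol for compound Q and a barrier of 8.7 kcal/mol for compound P. The tetrazole path gives a barrier of 26.9 kcal/mol for compound R. One starting conformer of each molecule was followed. I set the three numbers in a row. The barriers rise in the order compound Q, compound P, compound R. I look back at the three drawings and their outer groups. The molecules differ in more than the groups next to the axis. I also look back at the paths themselves. Each molecule has a single located saddle point here, and more may exist.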